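`CC(C)O[C@@H:6]1[C:1](C)=[CH:4][S:2]1>>CC(C)O/[CH:6]=[C:1](\C)[CH:4]=[S:2]`

`CC(=O)O[C@H:6]1[S:2][CH:4]=[C:1]1C>>CC(=O)O/[CH:6]=[C:1](\C)[CH:4]=[S:2]`

Read from left to right, both reactions drawn here are of one class: each is a four-electron ring opening of a 2H-thiete.

The single change between the two structures is the group on C6: the isopropoxy member carries an isopropoxy group there, the acetoxy member an acetoxy group, each joined to C6 through its oxygen atom. C6 is thus itself a reacting atom, one that loses its bond to sulfur. Each reactant is a four-membered ring of C6, C1, C4 and S2. C1 bears a methyl group and is double-bonded to C4, C4 carries one hydrogen, and C6 carries one hydrogen beside its changed group. In both reactions S2-C6 breaks and the ring opens. C1-C6 rises to a double bond, C4-C1 drops to a single bond, and S2-C4 rises to a double bond. Each product is an open-chain thioaldehyde, with C4 at the carbon-sulfur double bond and the methyl group on C1.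

The kind of energy and the level stay the same throughout: electronic energy, at B3LYP-D3(BJ)/def2-SVP; a barrier means, for both members, the height above the reactant at its lowest located minimum; one set of geometries, from the gas phase, serves both media; a gap is called only where it is larger than 1.0 kcal/mol.

For the isopropoxy member the barrier in the gas phase is 8.8 kcal/mol, for the acetoxy member it is 15.5 kcal/mol: the isopropoxy member has the lower barrier, by 6.7 kcal/mol.

The barriers in a conductor-like polarizable continuum model of acetonitrile are 6.4 kcal/mol for the isopropoxy member and 14.6 kcal/mol for the acetoxy member: the isopropoxy member has the lower barrier, by 8.2 kcal/mol.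

The isopropoxy member's barrier moves by -2.4 kcal/mol from the gas phase to the conductor-like model of acetonitrile, the acetoxy member's by -0.9 kcal/mol; taken as the acetoxy member's barrier less the isopropoxy member's, the gap is +6.7 kcal/mol in the gas phase and +8.2 kcal/mol in the conductor-like model of acetonitrile, a move of 1.5 kcal/mol.

For the 114 pairs counted in this class, which 91 reactions make up, the same change of medium moves a barrier by 1.2 kcal/mol in the median and a pair's gap by 0.4 kcal/mol, sizes without sign; eight of ten gaps move by 0.9 kcal/mol or less; among the 72 pairs with a called gap in the gas phase the order is the same in the conductor-like model of acetonitrile for 67, the other way round for none and too close to call for 5; this pair is among those counted.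

Where a further pair of the class comes in, the estimate of the gap in the conductor-like model of acetonitrile is the gap in the gas phase, to within 0.9 kcal/mol in eight cases of ten; against a gap's 0.4 kcal/mol, a barrier's own median move is 1.2 kcal/mol: twice as much or more; none of these numbers says how accurate the continuum model is.

This pair's own move of the gap, 1.5 kcal/mol, lies beyond the 0.9 kcal/mol that covers eight cases of ten; and the order stands: the lower barrier is the isopropoxy member's in the gas phase and in the conductor-like model of acetonitrile.

How often such an estimate holds was counted on some computed cases of the class; for further cases it may hold less often.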